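Take the bonds in `CCC[CH2:8][CH2:9][S@+:1](C)[CH2-:7]>>C[S:1][CH3:7].CCC[CH:8]=[CH2:9]`: H8-C7 has to form, while H8-C8 and C9-S1 have to break. Now read the left side with me. S1 carries the positive charge and is bonded to three carbons: a methyl group, C7 and C9. C7 is a methylene end with the negative charge. C9 opens a chain of five carbons, and its neighbour C8 holds H8. Keep these labels in front of you. You can find the same atoms on the right side. In `C[S:1][CH3:7]`, S1 keeps the methyl group and C7, and C7 now bears the former H8 as a methyl group of its own. In `[CH2:9]=[CH:8]CCC`, C8 and C9 stand at the double-bonded end of the chain. C8-C9 rises to a double bond.

The step drawn here, read from left to right, is an alpha',beta elimination of a free sulfonium ylide over five centres, the ylide carbon taking the beta hydrogen, giving an alkene and a sulfide. The path has a single stage.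

Fix the terms for what comes next. The level is B3LYP-D3(BJ)/def2-SVP in the gas phase, the energies are given in electronic energy and a barrier is counted from the minimum at the reactant end of the path, unless something else is named. Bond orders are Wiberg bond orders in the IAO basis.

You can now walk the path from the reactant end. Follow it with me, point by point. H8 has to travel from C8 to C7, and S1 has to part from C9. Where does the transition state lie? In this calculation, 51% of the stretch of the path in which the bonds change lies before the transition state. Turn to H8 with C7 and C8, and to C9-S1: once 50% of the stretch of the path in which the bonds change lies behind, the electronic energy at B3LYP-D3(BJ)/def2-SVP in the gas phase has come to 11.7 kcal/mol above the minimum at the reactant end of the path; H8-C7 measures 1.71 Å (bond order 0.26), H8-C8 measures 1.21 Å (0.68), C9-S1 measures 2.34 Å (0.44).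

How high is the climb? It comes out as a barrier that comes to 11.7 kcal/mol above the minimum at the reactant end of the path, in electronic energy at B3LYP-D3(BJ)/def2-SVP in the gas phase. Right beside it stands a barrier that comes to 20.7 kcal/mol above the minimum at the reactant end of the path, in electronic energy at ωB97M-V/def2-TZVP//B3LYP-D3(BJ)/def2-SVP in the gas phase.

How far have the bond changes come at the transition state? Judged by how far the bond changes have come at the transition state, 35% on average (under 40% early, over 60% late), the transition state is early; the per cent of the stretch says where it lies on the way, which is another measure. Do H8-C7 and H8-C8 change together or one after the other? Along the path H8-C8 and H8-C7 change together, and at the transition state, H8-C8 and H8-C7 are about equally far along. How does C9-S1 stand against H8-C7 and H8-C8 at the transition state? At the transition state, C9-S1 is further along than H8-C7, and C9-S1 is further along than H8-C8 at the transition state. Where on the stretch does each bond reach its midpoint? H8-C7 is half changed at 57% of the stretch of the path in which the bonds change, and H8-C8 is half changed at 57% of that stretch. C9-S1 is half changed at 54% of that stretch.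

Next look at H8-C7, H8-C8 and C9-S1 once more: once 99% of the stretch of the path in which the bonds change lies behind, the electronic energy at B3LYP-D3(BJ)/def2-SVP in the gas phase has come to 23.0 kcal/mol below the minimum at the reactant end of the path; H8-C7 measures 1.10 Å (bond order 0.92), H8-C8 measures 2.16 Å (0.03), C9-S1 measures 2.71 Å (0.07). The path goes on beyond the point at 99% of that stretch: the energy there is still 13.0 kcal/mol above the minimum at the product end of the path. The calculation gives a reaction energy that comes to -36.0 kcal/mol between the minima at the two ends of the path, in electronic energy at B3LYP-D3(BJ)/def2-SVP in the gas phase.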